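Which bonds have to be made and broken in `CC[N+:4](=[CH2:8])[O-:6].CS(=O)(=O)/[N:9]=[CH:5]/C>>CC[N:4]1[CH2:8][N:9](S(C)(=O)=O)[C@H:5](C)[O:6]1`, and how does this step stand within its class?

As drawn, from left to right, this step is a 1,3-dipolar cycloaddition of a nitrone to an imine.

C8-N9 and O6-C5 have to be made, and these two new bonds are all that forms. No atom leaves its partner, and no bond breaks outright: C8-N4 drops to a single bond, and N9-C5 drops to a single bond. The nitrone on the left is a neutral molecule with two formal charges, positive on N4 and negative on O6. N4 carries an ethyl group, is singly bonded to O6 and is doubly bonded to C8, a methylene end. The imine on the right has C5 doubly bonded to N9. N9 carries a methylsulfonyl group, while C5 carries a methyl group and one hydrogen. The product is a single molecule with no formal charges, a saturated ring of five atoms that runs N4, C8, N9, C5, O6 and back to N4. C8 is now a methylene group between two nitrogens. N9 has three single bonds, to C8, to C5 and to the sulfur of the methylsulfonyl group. C5 is a stereocentre, drawn with one configuration, and bears O6, N9, the methyl group and the hydrogen.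

Both levels are run on one set of geometries, from B3LYP-D3(BJ)/def2-SVP; the comparison is of electronic energies in the gas phase; a reaction energy is the difference between the separate, relaxed molecules of the two sides.

From B3LYP-D3(BJ)/def2-SVP to B3LYP-D3(BJ)/def2-TZVP this step's reaction energy goes from -29.6 kcal/mol to -19.3 kcal/mol, a shift of +10.3 kcal/mol.

For this class (73 counted steps), the same change of level shifts the reaction energy by +7.7 kcal/mol in the median, by +6.9 kcal/mol to +9.6 kcal/mol in eight of ten; this step, one of those counted, lies over that span.

On a further step of the class, the estimate of the reaction energy at B3LYP-D3(BJ)/def2-TZVP is the value at B3LYP-D3(BJ)/def2-SVP plus 7.7 kcal/mol, usually to within 1.9 kcal/mol (how far that span reaches from its median); what the margin covers is the shift's spread among the counted steps, not the error of either level.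

Worked on this step, -29.6 kcal/mol plus 7.7 kcal/mol makes -21.9 kcal/mol; the calculation at B3LYP-D3(BJ)/def2-TZVP has -19.3 kcal/mol; the difference, 2.6 kcal/mol, is outside the margin.

How often such an estimate holds was counted on some computed cases of the class; for further cases it may hold less often.

For steps of this kind the more reliable ωB97M-V/def2-TZVP puts the reaction energy about 11 kcal/mol lower than B3LYP-D3(BJ)/def2-TZVP does, which would make it about -30 kcal/mol for this step.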